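How far along its path does the saddle point of this step lie, and does it stand with the others of its kind?

Let us go through the drawing slowly, group by group, and come to your question from there: `C/[CH:3]=[CH:2]/C(=[OH+])[C:5](Cl)=[CH2:9]>>C[C@@H:3]1[CH2:9][C+:5](Cl)C(O)=[CH:2]1`.

C3 carries a methyl group and one hydrogen, and a double bond joins it to C2, which carries one hydrogen. Next to C2 stands an unlabelled carbon, the one bearing the oxygen: it has a double bond to an oxygen that holds a hydrogen and the formal positive charge. Beyond that carbon comes C5, which carries a chlorine atom and no hydrogen. A double bond joins C5 to C9, a methylene end with two hydrogens. Read along the backbone, this is a chain of five carbons: C3, C2, the oxygen-bearing carbon, C5 and C9. A carbon-carbon double bond stands on each side of the central carbon.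

The step drawn here, read from left to right, is a Nazarov cyclisation.

Now take the drawing from left to right. The two ends of the chain meet: C9 and C3 become bonded, and C9-C3 is the one new bond. C9-C5 drops to a single bond. C2-C3 drops to a single bond as well. Nothing leaves the molecule and no hydrogen moves: every atom of the reactant is present in the product.

The product as drawn holds a five-membered ring, made entirely of carbon. C3 now carries the methyl group, one hydrogen, C9 and C2, and it is drawn as a stereocentre. C9 is a ring methylene with its two hydrogens. C5 keeps the chlorine atom, and the formal positive charge now stands on it. The neighbouring ring carbon bears a hydroxyl group, with its bond to oxygen drawn single, and a double bond joins it to C2. At the new bond, then, C3 bears the methyl group and C9 bears hydrogens alone, with the chlorine-bearing C5 next to it.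

A bond's progress is the share made of its change in Wiberg bond order from end to end of the path; the energies, electronic, in the gas phase, at B3LYP-D3(BJ)/def2-SVP, count from the minimum at the reactant end of the path. The barrier comes to 17.7 kcal/mol, the reaction energy to -4.1 kcal/mol. The saddle point in numbers: C9-C3 2.13 Å (bond order 0.42). 41%: so far the forming bond has come at the saddle point; over 48 steps of the class, computed alike, the median is 43%, and the middle eight tenths run from 32% to 51%: this step lies inside that span. Up to a reaction energy of -4.2 kcal/mol, their median, these steps make up the half with the lower reaction energies, with saddle points at a median of 36%; the other half at 48%: in this class the bonds have come less far at the saddle points of the steps with the lower reaction energies; this step is of the half with the higher reaction energies. Beside two other classes computed alike, from the most downhill on, each with its median reaction energy and the median of how far the bonds have come at its saddle points: a gas-phase insertion of a singlet carbene into the O-H bond of a single alcohol molecule, 31 steps: -60.7 kcal/mol, 59%; a Diels-Alder reaction of an azine with an alkene, 219 steps: -6.8 kcal/mol, 42%; this step's class, 48 steps: -4.2 kcal/mol, 43%. On a next step of this step's class allow for 11 points to either side of the class's median: eight of ten or more of its steps lie within that; less far the lower that next step's reaction energy. At the more reliable ωB97M-V/def2-TZVP the median reaction energy for the Diels-Alder reaction of an azine with an alkene would be about -13 kcal/mol in place of -6.8 kcal/mol.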